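Reading from `CC[C:9]#[N+:1][O-:4].COC[C:7]#[CH:5]>>CC[c:9]1[n:1][o:4][c:7](COC)[cH:5]1`, the bonds to be made are C9-C5 and O4-C7. As drawn, from left to right, this step is a 1,3-dipolar cycloaddition of a nitrile oxide to an alkyne. The left side holds two molecules. The nitrile oxide `CC[C:9]#[N+:1][O-:4]` carries an ethyl group on C9; C9 is triply bonded to N1, and N1, with a formal positive charge, is bonded to O4, with a formal negative charge. The alkyne `[CH:5]#[C:7]COC` is a methyl ether of propargyl alcohol: its triple bond C5-C7 ends in a hydrogen on C5, and C7 bears a methoxymethyl group. The right side holds one molecule, `CC[c:9]1[cH:5][c:7](COC)[o:4][n:1]1`, an isoxazole whose five-membered ring runs through C9, N1, O4, C7 and C5, with no formal charge on any atom. The new bond C9-C5 joins the carbon bearing the ethyl group to the carbon bearing the hydrogen. The new bond O4-C7 joins the oxygen to the carbon bearing the methoxymethyl group. No pair of atoms bonded on the left is parted on the right, and none has to be broken outright. C9-N1 and C5-C7, each drawn triple on the left, are ring bonds on the right, and N1-O4 is a ring bond there too. The two levels differ in how the energy is computed, not in the structures: the geometries are those of B3LYP-D3(BJ)/def2-SVP; a reaction energy is the difference between the separate, relaxed molecules of the two sides; all energies are electronic energies in the gas phase. From B3LYP-D3(BJ)/def2-SVP to ωB97M-V/def2-TZVP this step's reaction energy goes from -82.8 kcal/mol to -85.4 kcal/mol; that is a shift of -2.6 kcal/mol. For this class (231 counted steps), the median shift is -3.5 kcal/mol, with eight of ten between -4.5 kcal/mol and -2.6 kcal/mol; this step is among those counted and lies at the upper end of that span. On a further step of the class, its reaction energy at B3LYP-D3(BJ)/def2-SVP less 3.5 kcal/mol stands for the one at ωB97M-V/def2-TZVP, with a margin of 1.0 kcal/mol (how far that span reaches from its median); that margin is on the change of level alone. This step by the rule: -82.8 kcal/mol less 3.5 kcal/mol comes to -86.3 kcal/mol, against -85.4 kcal/mol at ωB97M-V/def2-TZVP; the difference, 0.9 kcal/mol, is inside the margin.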